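Student: When someone quotes "the barrier" for this cycloaddition, which number do they mean?

Tutor: Look at the molecules as drawn before any number. The diene is `Br[c:8]1[cH:2][cH:7]o[cH:5]1`, a five-membered ring with oxygen between C7 and C5 and a bromine on C8, next to C5. The other partner is `CN(C)/[CH:9]=[CH:4]/C#N`, an alkene with a dimethylamino group on C9 and a cyano group on C4. C7-C9 forms and C5-C4 forms. C7-C2, C8-C5 and C9-C4 each drop to a single bond, while C2-C8 rises to a double bond. The product is the oxygen-bridged bicycle `CN(C)[C@@H]1[C@@H](C#N)[C@H]2O[C@@H]1C=C2Br`. The reacting atoms make a ring of six at the transition state, on the exo path.

From the structures alone, the forecaster reasoned that the amino and cyano groups stabilise the alkene through conjugation, and that this conjugation would be given up in the product. It reasoned that the furan ring would also spend stabilisation of its own on the way to the adduct. The bromine was expected to make the diene a slightly poorer donor. The forecaster concluded that the climb should be demanding and that the energy released should be limited.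

Now a convention is needed: unless something else is named, an energy here is an electronic energy at ωB97M-V/def2-TZVP on geometries from B3LYP-D3(BJ)/def2-SVP in the gas phase, and a barrier is counted from the separated molecules. On that footing the saddle point stands for a 28.5 kcal/mol barrier in electronic energy above the separated molecules at ωB97M-V/def2-TZVP//B3LYP-D3(BJ)/def2-SVP in the gas phase. As for the height, the blind forecast of 25.0 kcal/mol for the barrier in electronic energy above the separated molecules at ωB97M-V/def2-TZVP//B3LYP-D3(BJ)/def2-SVP in the gas phase was 3.5 kcal/mol too low. Between the two sides the calculation has a reaction energy in electronic energy between the separate, relaxed molecules of the two sides at ωB97M-V/def2-TZVP//B3LYP-D3(BJ)/def2-SVP in the gas phase that comes to -5.5 kcal/mol. The blind forecast of -10.0 kcal/mol for the reaction energy in electronic energy between the separate, relaxed molecules of the two sides at ωB97M-V/def2-TZVP//B3LYP-D3(BJ)/def2-SVP in the gas phase was 4.5 kcal/mol too low.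

Next, change the kind of energy and keep the same saddle point. With vibrations in their ground states included, going from electronic energy to electronic energy with zero-point energy at B3LYP-D3(BJ)/def2-SVP in the gas phase moves the barrier, counted from the separated molecules, by 1.0 kcal/mol, which counts as about the same. The enthalpy of activation is the difference in heat content between the transition state and the starting point, thermal energy included. For that step, going from electronic energy to enthalpy at B3LYP-D3(BJ)/def2-SVP in the gas phase moves the barrier, counted from the separated molecules, by 0.3 kcal/mol, which counts as about the same. The free energy is another matter: going from electronic energy to free energy (harmonic, 1 atm) at B3LYP-D3(BJ)/def2-SVP in the gas phase raises the barrier, counted from the separated molecules, by 14.5 kcal/mol. With the low modes treated after Grimme, the same saddle point corresponds to a 43.8 kcal/mol barrier in free energy (low modes after Grimme, 1 atm) above the separated molecules at ωB97M-V/def2-TZVP//B3LYP-D3(BJ)/def2-SVP in the gas phase. Changing the standard state as well leaves a 42.0 kcal/mol barrier in free energy (low modes after Grimme, 1 M) above the separated molecules at ωB97M-V/def2-TZVP//B3LYP-D3(BJ)/def2-SVP in the gas phase.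

Finally, move the starting point of the count. The two partners form a complex, and from there one finds a 35.2 kcal/mol barrier in electronic energy above the complex of the two partners at ωB97M-V/def2-TZVP//B3LYP-D3(BJ)/def2-SVP in the gas phase. On the geometry level itself, counted from the complex of the two partners the barrier in electronic energy at B3LYP-D3(BJ)/def2-SVP in the gas phase is 8.5 kcal/mol higher than counted from the separated molecules. One caution: in a basis of this size each partner borrows the other's basis functions once the two are close, which lowers the complex and the transition state by a few kcal/mol against the separated molecules (basis-set superposition).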